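Which bonds are made and lost in `O=c1o[cH:1][cH:3][cH:8][cH:7]1.C[C:2]#[C:5]Br>>C[C:2]1=[C:5](Br)[C@H:1]2OC(=O)[C@@H:7]1[CH:8]=[CH:3]2`, and what is each molecule on the two sides?

The step drawn here, read from left to right, is a Diels-Alder reaction of a 2-pyrone with an alkyne.

Two bonds have to be made, C7-C2 and C1-C5, and the drawing breaks no connection between any two atoms. C2-C5 is a triple bond in the alkyne and a double bond in the product; C7-C8 and C3-C1 each drop to a single bond, and C8-C3 rises to a double bond. The pyrone is a ring of five carbons and one oxygen, a lactone whose carbonyl carbon bears a double-bonded oxygen. The alkyne is a three-carbon chain that ends in a bromine. In the pyrone, C1 carries a hydrogen and is bonded to the ring oxygen, while C7 carries a hydrogen and is bonded to the carbonyl carbon. In the alkyne, C2 carries the methyl group and C5 the bromine. The new bonds pair the methyl-bearing C2 with C7 and the bromine-bearing C5 with C1. The product is a bicyclic lactone with C1 and C7 as bridgeheads, linked by three bridges of two atoms each: the ring oxygen and the carbonyl carbon, C3 and C8, and C5 and C2.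

The geometries come from B3LYP-D3(BJ)/def2-SVP and stay the same at both levels; each reaction energy is taken between the separate, relaxed molecules of the two sides; electronic energies in the gas phase are used throughout. From M06-2X/def2-TZVP to ωB97M-V/def2-TZVP this step's reaction energy goes from -38.5 kcal/mol to -44.0 kcal/mol: a shift of -5.5 kcal/mol. In this class, with 389 steps counted, the median shift is -4.9 kcal/mol and eight of ten fall between -5.9 kcal/mol and -4.3 kcal/mol; this step is among those counted and lies inside that span. On a further step of the class, the estimate of the reaction energy at ωB97M-V/def2-TZVP is the value at M06-2X/def2-TZVP less 4.9 kcal/mol, usually to within 1.0 kcal/mol, that span's farthest reach from its median; the margin tells how well the one level can stand in for the other in this class, not how accurate either is. Worked on this step, -38.5 kcal/mol less 4.9 kcal/mol makes -43.4 kcal/mol; the value computed at ωB97M-V/def2-TZVP is -44.0 kcal/mol, a gap of 0.6 kcal/mol, inside the margin.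

How often such an estimate holds was counted on some computed cases of the class; for further cases it may hold less often.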